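`CC(C)/[CH:6]=[S+:4]/[O-:1].C[C:8](c1ncco1)=[CH2:3]>>CC(C)[C@@H:6]1[S:4][O:1][CH2:3][C@:8]1(C)c1ncco1`

`CC(C)/[CH:6]=[S+:4]/[O-:1].CC[C:8](C)=[CH2:3]>>CC[C@:8]1(C)[C@H:6](C(C)C)[S:4][O:1][CH2:3]1`

Taken from left to right as drawn, the one reaction is a 1,3-dipolar cycloaddition of a sulfine (a thiocarbonyl oxide) to an alkene and so is the other.

The oxazol-2-yl member and the ethyl member have the same sulfine on the left-hand side: C6 carries a hydrogen and an isopropyl group and is double-bonded to S4, and S4 carries O1, with a formal positive charge on S4 and a formal negative charge on O1. The second molecule on the left-hand side of each member is an alkene with a C8-C3 double bond; C3 is a methylene end, and C8 bears a methyl group and one other substituent. The right-hand side of each member is a single neutral molecule with a new five-membered ring of C6, S4, O1, C3 and C8. Two bonds are new there, C6-C8 and O1-C3. The C6-S4 double bond drops to a single bond, the C8-C3 double bond drops to a single bond, and the formal charges on S4 and O1 are gone. The one group that changes is the other substituent on C8. In the oxazol-2-yl member it is an oxazole ring, bonded through its carbon between oxygen and nitrogen; in the ethyl member it is an ethyl group, bonded through its methylene carbon. On both sides of each member this group stands directly on C8, an atom whose bonds change.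

The four numbers rest on the structures optimised at B3LYP-D3(BJ)/def2-SVP; which member has the lower, that is the more negative, reaction energy is said only for differences above 1.0 kcal/mol; the reaction energies compared are electronic ones, for the gas phase; for both members the reaction energy is taken between the separate, relaxed molecules of the two sides, right-hand side less left-hand side. At M06-2X/def2-TZVP, -30.8 kcal/mol is computed as the reaction energy of the oxazol-2-yl member, -32.1 kcal/mol as that of the ethyl member; the difference comes to 1.3 kcal/mol, and the lower value belongs to the ethyl member. For the reaction energy at ωB97M-V/def2-TZVP the calculation returns -30.8 kcal/mol for the oxazol-2-yl member and -31.3 kcal/mol for the ethyl member, 0.5 kcal/mol from each other: no lower member is named. The difference, the ethyl member's reaction energy less the oxazol-2-yl member's, is itself a reaction energy: that of a formal exchange, the ethyl member's reaction run forwards and the oxazol-2-yl member's run backwards. From M06-2X/def2-TZVP to ωB97M-V/def2-TZVP, 0.0 kcal/mol is the shift of the oxazol-2-yl member's reaction energy and +0.8 kcal/mol that of the ethyl member's; the difference between the two changes by 0.8 kcal/mol, from -1.3 kcal/mol to -0.5 kcal/mol. The count for this class covers 480 pairs built from 376 reactions: one reaction energy shifts by 0.6 kcal/mol and a pair's difference by 0.3 kcal/mol (median sizes); in eight pairs out of ten the difference changes by 0.7 kcal/mol at most; for the 354 pairs that can be ranked at M06-2X/def2-TZVP, the ranking at ωB97M-V/def2-TZVP is the same in 334, reversed in none and too close to call in 20; this pair was itself counted. For one more pair from the class, the difference at ωB97M-V/def2-TZVP can be put equal to the one at M06-2X/def2-TZVP, a rule that is off by 0.7 kcal/mol or less eight times out of ten; the lower member stays the lower in 334 of 354 pairs that can be ranked; the 0.3 kcal/mol of a difference compares with 0.6 kcal/mol for a reaction energy on its own: at least double; agreement between the two settings is counted; the accuracy of either level is a separate matter. In this pair the difference changes by 0.8 kcal/mol, outside the rule's 0.7 kcal/mol; and a ranking is possible at M06-2X/def2-TZVP (the ethyl member lower) but not at ωB97M-V/def2-TZVP.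

How often such an estimate holds was counted on some computed cases of the class; for further cases it may hold less often.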